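`COC[CH2:8][CH2:2][N+:6](C)(C)[CH2-:1]`

Let us start with what we can read off the board. N6 carries the formal plus charge and holds two methyl groups, the carbon C1 and the carbon C2. C1 sits directly on N6 and carries the formal minus charge. C2 is joined to C8, and C8 bears the hydrogen H8 and a methoxymethyl group. We write the step with its labels: `COC[CH2:8][CH2:2][N+:6](C)(C)[CH2-:1]>>C[N:6](C)[CH3:1].COC[CH:8]=[CH2:2]`. As drawn, from left to right, this step is an alpha',beta elimination of a free ammonium ylide over five centres, the ylide carbon taking the beta hydrogen, giving an alkene and a tertiary amine. In the drawing H8-C1 forms, H8-C8 and C2-N6 break, and C8-C2 rises to a double bond.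

What would we look for from the structures alone? The forecaster reasoned that C1 would serve as an internal base. It expected the proton transfer to be nearly barrierless in character because the ylide would be a very strong base. It reasoned that the main cost should be the stretching of C2-N6 while the carbanion had yet to be neutralised. The forecaster expected a barrier lower than that of an ordinary bimolecular elimination because the base would be built in and already aligned. For the overall energy, the forecaster judged the charge-separated start to be high in energy. It expected the collapse into two closed-shell neutral molecules to release that charge separation. The forecaster reasoned that a strong carbon-hydrogen bond and a new pi bond would outweigh the two bonds given up. It expected a downhill step.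

Now we need a convention for the board: energies are given in electronic energy at ωB97M-V/def2-TZVP//B3LYP-D3(BJ)/def2-SVP in the gas phase, unless something else is named, and a barrier is counted from the reactant at its lowest located minimum. The saddle point stands at a 14.0 kcal/mol barrier in electronic energy above the reactant at its lowest located minimum at ωB97M-V/def2-TZVP//B3LYP-D3(BJ)/def2-SVP in the gas phase. The blind forecast of 19.0 kcal/mol for the barrier in electronic energy above the reactant at its lowest located minimum at ωB97M-V/def2-TZVP//B3LYP-D3(BJ)/def2-SVP in the gas phase lies 5.0 kcal/mol over the calculated value.

From where do we count? The path also has a minimum of its own at its reactant end. The same saddle point carries an 11.4 kcal/mol barrier in electronic energy above the minimum at the reactant end of the path at ωB97M-V/def2-TZVP//B3LYP-D3(BJ)/def2-SVP in the gas phase.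

Next we keep the geometries and change the level. Keeping the structures of the saddle point and of the minima on both sides as B3LYP-D3(BJ)/def2-SVP gave them, the barrier in electronic energy above the reactant at its lowest located minimum in the gas phase is 5.5 kcal/mol at B3LYP-D3(BJ)/def2-SVP, 6.6 kcal/mol at B3LYP/6-31G(d), 7.2 kcal/mol at PBE0-D3(BJ)/def2-SVP, 12.4 kcal/mol at ωB97X-D/def2-TZVP and 14.0 kcal/mol at ωB97M-V/def2-TZVP. We can also write each shift against the geometry's own level. Here going from B3LYP-D3(BJ)/def2-SVP to B3LYP/6-31G(d)//B3LYP-D3(BJ)/def2-SVP, in electronic energy in the gas phase, raises the barrier, counted from the reactant at its lowest located minimum, by 1.1 kcal/mol. In the second column, going from B3LYP-D3(BJ)/def2-SVP to PBE0-D3(BJ)/def2-SVP//B3LYP-D3(BJ)/def2-SVP, in electronic energy in the gas phase, raises the barrier, counted from the reactant at its lowest located minimum, by 1.7 kcal/mol. The third entry says that going from B3LYP-D3(BJ)/def2-SVP to ωB97X-D/def2-TZVP//B3LYP-D3(BJ)/def2-SVP, in electronic energy in the gas phase, raises the barrier, counted from the reactant at its lowest located minimum, by 6.9 kcal/mol.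

Then we surround the molecule with a continuum. On the first line, going from the gas phase to a conductor-like polarizable continuum model of toluene at B3LYP-D3(BJ)/def2-SVP, in electronic energy, raises the barrier, counted from the reactant at its lowest located minimum, by 3.2 kcal/mol. Beside it, going from the gas phase to the SMD (solvation model based on density) continuum model of toluene at B3LYP-D3(BJ)/def2-SVP, in electronic energy, raises the barrier, counted from the reactant at its lowest located minimum, by 3.3 kcal/mol. The second medium comes next: going from the gas phase to a conductor-like polarizable continuum model of acetonitrile at B3LYP-D3(BJ)/def2-SVP, in electronic energy, raises the barrier, counted from the reactant at its lowest located minimum, by 5.7 kcal/mol. With the remaining model on our board, going from the gas phase to the SMD (solvation model based on density) continuum model of acetonitrile at B3LYP-D3(BJ)/def2-SVP, in electronic energy, raises the barrier, counted from the reactant at its lowest located minimum, by 7.1 kcal/mol.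

Where does the step lead? The path ends with a reaction energy of -41.5 kcal/mol in electronic energy between the minima at the two ends of the path at ωB97M-V/def2-TZVP//B3LYP-D3(BJ)/def2-SVP in the gas phase. The calculation also has a reaction energy of -47.0 kcal/mol in electronic energy between the minima at the two ends of the path at B3LYP-D3(BJ)/def2-SVP in the gas phase. The step closes on a reaction energy of -35.0 kcal/mol in electronic energy between the separate, relaxed molecules of the two sides at ωB97M-V/def2-TZVP//B3LYP-D3(BJ)/def2-SVP in the gas phase. The blind forecast of -42.0 kcal/mol for the reaction energy in electronic energy between the separate, relaxed molecules of the two sides at ωB97M-V/def2-TZVP//B3LYP-D3(BJ)/def2-SVP in the gas phase lies 7.0 kcal/mol under the calculated value.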